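Which bonds change in the step `COC(=O)[CH:6]=[N+:1]=[N-:9].CC[C:7](C)=[CH2:8]>>CC[C@:7]1(C)[N:9]=[N:1][C@@H:6](C(=O)OC)[CH2:8]1`, what do the reacting atoms bear on each side of the arrow, and how high is the barrier? The step drawn here, read from left to right, is a 1,3-dipolar cycloaddition of a diazo compound to an alkene.

Two bonds have to be made, C6-C8 and N9-C7, and none has to be broken. C6-N1 drops to a single bond, and C8-C7 drops to a single bond. The two nitrogens are drawn with a double bond between them on both sides of the arrow.

The diazo compound is a methyl ester. Its reacting chain runs from C6 through N1 to N9, with a double bond drawn at each link. C6 bears one hydrogen and the methyl ester group. N1, in the middle of the chain, carries the formal positive charge, and N9, at its end, carries the formal negative charge.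

The alkene has a terminal double bond between C8 and C7. C8 is the methylene end, with two hydrogens. C7 is the substituted end: it bears a methyl group and an ethyl group and has no hydrogen.

The product holds a new ring of five atoms, in the sequence C6, C8, C7, N9, N1, and it carries no formal charges. C6 now bears its hydrogen and the ester group between N1 and C8, and C7 bears its methyl and ethyl groups between C8 and N9. Both C6 and C7 are stereocentres, each drawn with a defined configuration.

Geometries from B3LYP-D3(BJ)/def2-SVP; on them electronic energies in the gas phase, barriers from the separated molecules. +3.2 kcal/mol: by so much this step's barrier moves from B3LYP-D3(BJ)/def2-SVP, 15.8 kcal/mol, to B3LYP-D3(BJ)/def2-TZVP, 19.0 kcal/mol. That move has a median of +2.9 kcal/mol in its class (633 steps computed alike) and runs from +2.1 kcal/mol to +4.3 kcal/mol in eight of ten: this step lies inside that span. What to allow for on a next step of this class computed alike: 1.4 kcal/mol around the barrier at B3LYP-D3(BJ)/def2-SVP with the class's median added, as in eight of ten or more of these steps. Tried on this step: 18.7 kcal/mol expected, 19.0 kcal/mol found at B3LYP-D3(BJ)/def2-TZVP: off by 0.3 kcal/mol, inside the allowance.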